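`Cl[c:2]1o[cH:7][cH:6][cH:5]1.O=C[CH:1]=[CH2:9]`

I start with the bonds. C2-C9 forms. C7-C1 forms. That is what joins `Cl[c:2]1[cH:5][cH:6][cH:7]o1` to `[CH2:9]=[CH:1]C=O`.

Now I read the labels. C2 carries the chlorine and sits next to the ring oxygen. C7 sits on the other side of that oxygen. C5 and C6 lie between them. In the second molecule, C1 bears the aldehyde group and C9 is the methylene end.

The old double bonds have to give way. C2-C5 drops to a single bond. C6-C7 drops to a single bond. C9-C1 drops to a single bond. C5-C6 rises to a double bond. I write the product as `O=C[C@@H:1]1[CH2:9][C@@:2]2(Cl)[CH:5]=[CH:6][C@@H:7]1O2`, with the oxygen as a bridge between C2 and C7.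

At the saddle point the reacting atoms form a ring of six atoms. Its shape is exo, and the aldehyde's carbonyl group is s-cis to the reacting C9-C1 double bond.

How high is this saddle point? And which number do I mean when I say the barrier? I fix the convention before any value: the level is ωB97M-V/def2-TZVP//B3LYP-D3(BJ)/def2-SVP in the gas phase and the energies are given in electronic energy, unless something else is named; a barrier is counted from the separated molecules.

For the bare value the calculation finds a barrier of 19.3 kcal/mol in electronic energy above the separated molecules at ωB97M-V/def2-TZVP//B3LYP-D3(BJ)/def2-SVP in the gas phase.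

Next I change the kind of energy, one kind at a time. With zero-point energy I get a barrier of 20.7 kcal/mol in electronic energy with zero-point energy above the separated molecules at ωB97M-V/def2-TZVP//B3LYP-D3(BJ)/def2-SVP in the gas phase. The thermal step comes next, and going from electronic energy to enthalpy at B3LYP-D3(BJ)/def2-SVP in the gas phase moves the barrier, counted from the separated molecules, by 0.6 kcal/mol, which counts as about the same.

Now the free energy. The free energy of activation is the difference in free energy between the saddle point and the starting state from which I count. What does it come to here? The harmonic treatment yields a barrier of 33.7 kcal/mol in free energy (harmonic, 1 atm) above the separated molecules at ωB97M-V/def2-TZVP//B3LYP-D3(BJ)/def2-SVP in the gas phase. Seen as a shift, going from electronic energy to free energy (harmonic, 1 atm) at B3LYP-D3(BJ)/def2-SVP in the gas phase raises the barrier, counted from the separated molecules, by 14.5 kcal/mol.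

What do the low modes do? Treated after Grimme, they leave a barrier of 34.0 kcal/mol in free energy (low modes after Grimme, 1 atm) above the separated molecules at ωB97M-V/def2-TZVP//B3LYP-D3(BJ)/def2-SVP in the gas phase. What does the standard state do? The same treatment then has a barrier of 32.1 kcal/mol in free energy (low modes after Grimme, 1 M) above the separated molecules at ωB97M-V/def2-TZVP//B3LYP-D3(BJ)/def2-SVP in the gas phase.

Same saddle point, several numbers. I keep each one with its name.

Now the other axis. I hold the geometries and swap the level. Side by side, keeping the structures of the saddle point and of the minima on both sides as B3LYP-D3(BJ)/def2-SVP gave them, the barrier in electronic energy above the separated molecules in the gas phase is 15.0 kcal/mol at B3LYP-D3(BJ)/def2-SVP, 14.5 kcal/mol at B3LYP-D3(BJ)/6-31G(d), 14.7 kcal/mol at PBE0-D3(BJ)/def2-TZVP, 21.7 kcal/mol at ωB97X-D/def2-TZVP and 19.3 kcal/mol at ωB97M-V/def2-TZVP.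

I take the shifts one by one. For the other small basis, set against B3LYP-D3(BJ)/def2-SVP, B3LYP-D3(BJ)/6-31G(d)//B3LYP-D3(BJ)/def2-SVP moves the barrier, counted from the separated molecules, by 0.6 kcal/mol, which counts as about the same, both in electronic energy in the gas phase. For the second functional, set against B3LYP-D3(BJ)/def2-SVP, PBE0-D3(BJ)/def2-TZVP//B3LYP-D3(BJ)/def2-SVP moves the barrier, counted from the separated molecules, by 0.4 kcal/mol, which counts as about the same, both in electronic energy in the gas phase. For the remaining one, set against B3LYP-D3(BJ)/def2-SVP, ωB97X-D/def2-TZVP//B3LYP-D3(BJ)/def2-SVP raises the barrier, counted from the separated molecules, by 6.6 kcal/mol, both in electronic energy in the gas phase.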